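The groups on and next to the reacting atoms can be read from the drawing: `O=C1CC[N+:8](=[CH2:4])[N-:9]1.C[C:5]#[C:7]c1ccccc1Cl>>C[C:5]1=[C:7](c2ccccc2Cl)[CH2:4][N:8]2CCC(=O)[N:9]21`. The step drawn here, read from left to right, is a 1,3-dipolar cycloaddition of an azomethine imine to an alkyne. In `[CH2:4]=[N+:8]1CCC(=O)[N-:9]1`, a five-membered ring holds N8, N9, a carbonyl carbon and two methylene carbons. N8 carries the positive formal charge and a double bond that leaves the ring to C4, a methylene carbon with two hydrogens. N9 carries the negative formal charge, and its two neighbours are N8 and the carbonyl carbon, which places the carbonyl group directly on this nitrogen. The three atoms C4, N8 and N9 form a chain whose two ends take up the new bonds. In `C[C:5]#[C:7]c1ccccc1Cl`, a triple bond joins C5 and C7. C5 bears a methyl group, while C7 bears a phenyl ring with chlorine at the position ortho to the alkyne. The two alkyne carbons carry different groups, so two orientations can be drawn, and this reaction shows one of them. Two bonds form: C4-C7 and N9-C5. In the same step, C4-N8 drops to a single bond and C7-C5 drops to a double bond. The product `C[C:5]1=[C:7](c2ccccc2Cl)[CH2:4][N:8]2CCC(=O)[N:9]12` contains a new five-membered ring of C4, C7, C5, N9 and N8, which shares both nitrogens with the carbonyl-bearing ring. The formal charges are gone from both nitrogens. C4 now links N8 to C7, and the new double bond has the chlorophenyl ring at C7 and the methyl group and N9 at C5. Both barriers are electronic energies in the gas phase, counted from the separated molecules, on geometries from B3LYP-D3(BJ)/def2-SVP. -10.8 kcal/mol: by so much this step's barrier moves from B3LYP/def2-SVP, 13.6 kcal/mol, to B3LYP-D3(BJ)/def2-SVP, 2.8 kcal/mol. In its class the 392 steps computed alike have a median move of -8.6 kcal/mol; eight of ten are found in the span from -10.1 kcal/mol to -7.3 kcal/mol: this step lies under the lower end of that span. The barrier at B3LYP-D3(BJ)/def2-SVP of a next step computed alike is estimated by its barrier at B3LYP/def2-SVP with the class's median added, give or take 1.5 kcal/mol: no fewer than eight of ten counted steps lay within the allowance. Left as they are, this step's two barriers are 10.8 kcal/mol apart; the sum with the median is 5.0 kcal/mol, 2.2 kcal/mol the distance left: outside the allowance. This step is one of the 392 steps counted.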